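`CCC[NH2+:7][BH3-:8].C[C@H](C(F)(F)F)[CH:2]=[O:1]`

The amine borane is drawn with a propyl chain on N7, which is bonded to B8. N7 holds two hydrogens, one of them named H7, and carries a positive formal charge; B8 holds three hydrogens, one of them named H8, and carries a negative formal charge. The partner is an aldehyde: C2 is double-bonded to O1 and bears one hydrogen, and the neighbouring carbon is a stereocentre with a methyl group and a trifluoromethyl group on it. The reaction as drawn, with labels on the reacting atoms, is `CCC[NH2+:7][BH3-:8].C[C@H](C(F)(F)F)[CH:2]=[O:1]>>CCC[NH:7][BH2:8].C[C@H](C(F)(F)F)[CH2:2][OH:1]`.

As drawn, from left to right, this step is a transfer of two hydrogens from an amine borane to a carbonyl group.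

Reading across the arrow, two bonds form, H7-O1 and H8-C2, and two break, H7-N7 and B8-H8. H7 passes from N7 to O1, and H8 passes from B8 to C2. C2-O1 drops to a single bond, so the carbonyl group becomes an alcohol group. Both formal charges are gone on the right, where N7 holds the propyl chain and one hydrogen, and B8 holds two hydrogens. The stereocentre with its methyl and trifluoromethyl groups is drawn unchanged.

What the structures leave open concerns the energy along the path and the position of the transition state. Unless the sentence names something else, read every energy as electronic energy at B3LYP-D3(BJ)/def2-SVP in the gas phase and every barrier as measured from the complex of the two partners. The bond orders are of Wiberg's kind, in the IAO basis.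

Consider where H7 and H8 stand relative to O1, C2, N7 and B8: at 2% of the stretch of the path in which the bonds change, the electronic energy at B3LYP-D3(BJ)/def2-SVP in the gas phase is 2.5 kcal/mol above the complex of the two partners, with H7-O1 at 1.78 Å (bond order 0.07), H8-C2 at 2.18 Å (0.05), H7-N7 at 1.03 Å (0.82), B8-H8 at 1.23 Å (0.91).

Where does the transition state lie? 50% of the stretch of the path in which the bonds change lies before the transition state. How high does it stand? The calculation gives a barrier of 7.8 kcal/mol at B3LYP-D3(BJ)/def2-SVP in the gas phase, in electronic energy, above the complex of the two partners. Beside it comes a barrier of 11.4 kcal/mol at ωB97M-V/def2-TZVP//B3LYP-D3(BJ)/def2-SVP in the gas phase, in electronic energy, above the complex of the two partners.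

How far have the four bonds that form and break come at the transition state? Early or late is judged here by the bond orders: on average the four forming and breaking bonds have come 40% of their way at the transition state (early under 40%, late over 60%), which makes it central; the place on the way, in per cent of the stretch, is a second measure. The path has a single stage.

Past the transition state, look again at H7 and H8: at 98% of the stretch of the path in which the bonds change, the electronic energy at B3LYP-D3(BJ)/def2-SVP in the gas phase is 11.3 kcal/mol below the complex of the two partners, with H7-O1 at 0.98 Å (bond order 0.79), H8-C2 at 1.11 Å (0.89), H7-N7 at 1.88 Å (0.08), B8-H8 at 1.98 Å (0.06).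

The point at 98% of that stretch is not the path's end: its energy stands 9.3 kcal/mol above the minimum at the product end of the path. The calculation arrives at a reaction energy of -20.6 kcal/mol at B3LYP-D3(BJ)/def2-SVP in the gas phase, in electronic energy, between the minima at the two ends of the path.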